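`O=C(NNC(=O)c1cc2ccccc2cc1[O-])c1ccc2c(c1)nc([nH]2)-c1ccc([N+:5](=O)[O-:9])s1.C=C[CH2:7][Br:6]`

The first thought on seeing these structures concerns the nitro oxygen O9: `O=C(NNC(=O)c1cc2ccccc2cc1[O-])c1ccc2c(c1)nc([nH]2)-c1ccc([N+:5](=O)[O-:9])s1.C=C[CH2:7][Br:6]>>c1(cc2ccccc2cc1C(=O)NNC(c1ccc2c(c1)nc([nH]2)-c1sc([N+:5](=O)[O:9][CH2:7]C=C)cc1)=O)[O-].[Br-:6]`. The forecaster reasoned that O9 was one of the weakest oxygen nucleophiles available. It reasoned that the lone pairs of O9 were tied up in a delocalised, formally cationic nitrogen unit.

In kind, the step is a displacement of halide from an alkyl halide by an anion.

What part should the negative charge on the substrate play? The forecaster judged that the remote naphthoxide site was not the nucleophile here. It reasoned that positive charge would build at the nitro group and negative charge on the departing bromide. The distant anion should give some help, and the allyl group should help modestly. The forecaster concluded that the step would be strongly uphill.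

What should the transition state look like? The forecaster expected it to be late with respect to bromide loss. It reasoned that bromide would have to be nearly expelled before so poor a nucleophile could bind. The C7-Br6 bond should be greatly stretched, and the O9-C7 bond should remain well beyond a normal single bond.

How high should the barrier be? The forecaster reasoned that the electronic cost would make up the main share. It assumed that a weak pairing of the molecules would offset little of this cost. It added an entropy penalty for bringing two molecules together.

Now to the calculation. The origin of the geometries and energies is OrbMol v2, a neural network potential. Energies are gas-phase free energy (298 K, 1 atm, low modes after Grimme), measured from the separate molecules, if nothing else is said.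

What happens to the bond that breaks? The computation finds C7-Br6 at 1.96 Å at the reactant end of the path and a C7-Br6 distance of 2.85 Å in the transition state. The forecast of 2.65 Å for C7-Br6 proved 0.20 Å too short.

And the bond that forms? The optimised structure shows O9-C7 measuring 1.76 Å in the transition state. The guess of 2.00 Å for O9-C7 lay 0.24 Å too long. On the other side of the step stands an O9-C7 distance of 1.49 Å in the path's last minimum.

How is the carbon placed between its two partners? The geometry around C7 has an angle O9-C7-Br6 of 168° at the transition state.

How far have the bonds changed at the transition state? GFN2-xTB supplied charges and Wiberg bond orders. The computed values are an O9-C7 bond order of 0.61 at the saddle, a C7-Br6 bond order of 0.14 and an N5-O9 bond order of 1.11.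

What does the step cost overall? The two sides are separated by a reaction energy of 72.2 kcal/mol, between the isolated, relaxed molecules of the two sides.

Last comes the height of the climb. The calculation puts the step at a barrier of 43.8 kcal/mol. The blind forecast of 42.0 kcal/mol for the barrier turned out 1.8 kcal/mol too low. A single initial conformer lies behind the barrier. The potential was built to copy ωB97M-V/def2-TZVPD.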